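The left side of `COC(=O)C[N+:1](=[CH2:9])[O-:2].O=C/[CH:4]=[CH:3]/C(F)(F)F>>COC(=O)C[N:1]1[CH2:9][C@H:4](C=O)[C@@H:3](C(F)(F)F)[O:2]1` shows two partners, and each reacting atom can be read off it. C9 is a methylene end, double-bonded to N1. N1 carries a formal plus charge, the oxygen O2 with a formal minus charge, and a side chain: one methylene group and then an ester group. That side chain stands next to the reacting atoms and takes no part in the drawn bond changes. On the alkene, C4 bears a formyl group and C3 bears a trifluoromethyl group; each of the two also keeps one hydrogen. As drawn, from left to right, this step is a 1,3-dipolar cycloaddition of a nitrone to an alkene.

The right side holds a ring of five atoms. Going round it from N1, the atoms are C9, C4, C3 and O2, and O2 stays bonded to N1. Two bonds form: C9-C4 and O2-C3. C9-N1 drops to a single bond, and C4-C3 drops to a single bond. The drawn product carries no formal charges, and C4 and C3 are stereocentres in it, with the formyl group still on C4 and the trifluoromethyl group still on C3.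

Energies and bond orders come in from here on. Unless the sentence names something else, read every energy as electronic energy at B3LYP-D3(BJ)/def2-SVP in the gas phase and every barrier as measured from the complex of the two partners. Bond orders are Wiberg bond orders in the IAO basis. The path runs in one stage. The atoms to watch are C9 and C4 on one side, O2 and C3 on the other. 1% into the stretch of the path in which the bonds change, the electronic energy at B3LYP-D3(BJ)/def2-SVP in the gas phase stands at 1.4 kcal/mol above the complex of the two partners; C9-C4 is 2.80 Å long (bond order 0.07), O2-C3 is 2.40 Å long (0.11).

The reacting atoms form a ring of five atoms at the transition state, and its shape is exo, with the formyl group s-trans to the reacting C4-C3 double bond. Where does the transition state lie? 51% of the stretch of the path in which the bonds change lies before the transition state. As for the bond orders there, the two forming bonds have made 37% of their change in bond order at the transition state, on average: by that measure (under 40% early, over 60% late) it is early; where it lies on the way, in per cent of the stretch, is another measure.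

How high is that saddle point? The calculation gives a 7.3 kcal/mol barrier at B3LYP-D3(BJ)/def2-SVP in the gas phase, in electronic energy, above the complex of the two partners. Beside it stands a 9.0 kcal/mol barrier at ωB97M-V/def2-TZVP//B3LYP-D3(BJ)/def2-SVP in the gas phase, in electronic energy, above the complex of the two partners.

Do C9-C4 and O2-C3 change together or one after the other? Along the path O2-C3 and C9-C4 change together. C9-C4 is half changed at 62% of the stretch of the path in which the bonds change, and O2-C3 is half changed at 59% of that stretch.

The same four atoms, C9, C4, O2 and C3, are the ones to look at once more. 75% into the stretch of the path in which the bonds change, the electronic energy at B3LYP-D3(BJ)/def2-SVP in the gas phase stands at 1.0 kcal/mol above the complex of the two partners; C9-C4 is 1.94 Å long (bond order 0.66), O2-C3 is 1.74 Å long (0.69). From the point at 75% of that stretch the energy has 24.9 kcal/mol yet to fall to the minimum at the product end of the path. The step has a -23.9 kcal/mol reaction energy at B3LYP-D3(BJ)/def2-SVP in the gas phase, in electronic energy, between the minima at the two ends of the path.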